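As drawn, the diene `CO[C:2]([CH:1]=[CH2:7])=[CH2:8]` carries a methoxy group on C2, one of its two inner carbons. The other inner carbon, C1, bears only hydrogen, and the two ends, C7 and C8, are methylene carbons: C8 is bonded to C2 and C7 is bonded to C1. The dienophile `N#C/[CH:3]=[CH:6]\C#N` has a cyano group on each of its two alkene carbons, C3 and C6, and the two groups are drawn cis.

The change under discussion is `CO[C:2]([CH:1]=[CH2:7])=[CH2:8].N#C/[CH:3]=[CH:6]\C#N>>CO[C:2]1=[CH:1][CH2:7][C@@H:3](C#N)[C@@H:6](C#N)[CH2:8]1`. In it C7-C3 forms and C8-C6 forms. In the same step C3-C6 drops to a single bond, C7-C1 drops to a single bond, C2-C8 drops to a single bond and C1-C2 rises to a double bond. The product `COC1=CC[C@@H](C#N)[C@@H](C#N)C1` is a six-membered ring. Both paths make these bonds and reach this drawn product. What separates them is the name of the transition state: exo on one path, endo on the other. The drawn structures fix the bonds, and they leave that name open.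

From the structures alone, the forecaster expected that the endo path would have the lower barrier. The forecaster reasoned that the two cyano groups of the endo arrangement would lie over the diene backbone near C1 and C2. It reasoned that these small linear groups would cost little there and would gain stabilising overlap with the diene. The forecaster argued that an attractive electrostatic contact at the nitrile carbons should add to this. It thought that the exo arrangement would offer no such contact. It judged that the methoxy oxygen might add a mild repulsive contact in the endo geometry. The forecaster guessed a definite figure for the gap between the two barriers.

Energies are given in electronic energy at ωB97M-V/def2-TZVP//B3LYP-D3(BJ)/def2-SVP in the gas phase, unless something else is named, and a barrier is counted from the separated molecules. The order of the two barriers: the blind forecast that the endo path would have the lower barrier holds: the barrier in electronic energy above the separated molecules at ωB97M-V/def2-TZVP//B3LYP-D3(BJ)/def2-SVP in the gas phase on the exo path, 18.3 kcal/mol, is higher than that on the endo path, 17.1 kcal/mol. As for the size of the separation, the blind forecast of 1.5 kcal/mol for the gap by which the endo path would lie below the other, both barriers taken in electronic energy above the separated molecules at ωB97M-V/def2-TZVP//B3LYP-D3(BJ)/def2-SVP in the gas phase, came out 0.3 kcal/mol too large, which counts as a hit.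

Computed side by side, the barrier in electronic energy above the separated molecules at ωB97M-V/def2-TZVP//B3LYP-D3(BJ)/def2-SVP in the gas phase of the endo path lies 1.2 kcal/mol below that of the exo path. The endo path is favoured over the exo path, of the paths computed. At the end of both paths stands the drawn product, and there the reaction energy in electronic energy between the separate, relaxed molecules of the two sides at ωB97M-V/def2-TZVP//B3LYP-D3(BJ)/def2-SVP in the gas phase on the exo path, -49.7 kcal/mol, and that on the endo path, -49.7 kcal/mol, are about the same.

Where, then, do the two transition states differ in structure? For this comparison, by bond order is meant the Wiberg bond order in the IAO basis, by charge the IAO charge, at B3LYP-D3(BJ)/def2-SVP. Turning to the geometry of the exo saddle point, C8-C6 at the exo transition state, 2.16 Å, is shorter than C7-C3, 2.30 Å. For its endo counterpart, C8-C6 at the endo transition state, 2.16 Å, is shorter than C7-C3, 2.30 Å. Set beside each other, the two paths are about the same in the C7-C3 distance, the C8-C6 distance, the charge on C7, the charge on C8, the charge on C3 and the charge on C6, all at the transition state. On their place along the reaction coordinate, the transition state is early in both paths. A further pair of barriers comes from the method that supplied these geometries, and there the barrier in electronic energy above the separated molecules at B3LYP-D3(BJ)/def2-SVP in the gas phase on the endo path, 10.4 kcal/mol, is lower than that on the exo path, 12.0 kcal/mol.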